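Look with me at the two molecules before any energy comes in. One is `COC(=O)[c:6]1c(=O)o[cH:4][cH:2][cH:5]1`, a six-membered ring with one ring oxygen and a ring carbonyl beside it. What sits on the reacting atoms? C6 carries the methyl ester group and is joined to the ring carbonyl carbon on one side and to C5 on the other. C4, at the other end, is bonded to the ring oxygen and bears a hydrogen. Between them run C5 and C2, each with a hydrogen. The other molecule is `C1[CH:3]=[CH:8]1`, a three-membered ring in which C3 and C8 share a double bond and one methylene carbon bridges them.

Now read the product, `COC(=O)[C@@:6]12C(=O)O[C@@H:4]([CH:2]=[CH:5]1)[C@H:8]1C[C@@H:3]21`. Which bonds are new? C6-C3 forms, and C4-C8 forms. Within the former ring, C6-C5 drops to a single bond, C2-C4 drops to a single bond, and C5-C2 rises to a double bond. In the small ring, C3-C8 drops to a single bond, while the three-membered ring itself stays intact and ends up fused to the new bicyclic frame. So six atoms take part, two bonds are made, and the lactone bridge stays in place.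

That is as much as the drawings tell you. How high is the barrier? And how much does that number move when the same stationary points are evaluated with another functional and basis set? To answer, you need a convention: what follows is electronic energy at B3LYP-D3(BJ)/def2-SVP in the gas phase wherever nothing else is named, with each barrier counted from the separated molecules. For this step the calculation gives a barrier of 4.7 kcal/mol in electronic energy above the separated molecules at B3LYP-D3(BJ)/def2-SVP in the gas phase.

Now keep those optimised structures and change only the way the energy is evaluated. Take the same functional family to begin with: the calculation gives a barrier of 15.1 kcal/mol in electronic energy above the separated molecules at B3LYP/6-31G(d)//B3LYP-D3(BJ)/def2-SVP in the gas phase. Move on to the next functional, and you get a barrier of 2.4 kcal/mol in electronic energy above the separated molecules at PBE0-D3(BJ)/def2-SVP//B3LYP-D3(BJ)/def2-SVP in the gas phase. Then come the two levels with the triple-zeta basis. One of them yields a barrier of 8.3 kcal/mol in electronic energy above the separated molecules at M06-2X/def2-TZVP//B3LYP-D3(BJ)/def2-SVP in the gas phase. The other yields a barrier of 11.3 kcal/mol in electronic energy above the separated molecules at ωB97X-D/def2-TZVP//B3LYP-D3(BJ)/def2-SVP in the gas phase.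

What about the energy of the reaction as a whole? At the geometry's own level the calculation gives a reaction energy of -50.0 kcal/mol in electronic energy between the separate, relaxed molecules of the two sides at B3LYP-D3(BJ)/def2-SVP in the gas phase. Going through the levels in the same order, you find a reaction energy of -40.8 kcal/mol in electronic energy between the separate, relaxed molecules of the two sides at B3LYP/6-31G(d)//B3LYP-D3(BJ)/def2-SVP in the gas phase. Next is a reaction energy of -60.8 kcal/mol in electronic energy between the separate, relaxed molecules of the two sides at PBE0-D3(BJ)/def2-SVP//B3LYP-D3(BJ)/def2-SVP in the gas phase. After that you have a reaction energy of -51.0 kcal/mol in electronic energy between the separate, relaxed molecules of the two sides at M06-2X/def2-TZVP//B3LYP-D3(BJ)/def2-SVP in the gas phase. The remaining level gives a reaction energy of -51.9 kcal/mol in electronic energy between the separate, relaxed molecules of the two sides at ωB97X-D/def2-TZVP//B3LYP-D3(BJ)/def2-SVP in the gas phase.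

Finally, set each barrier against the one you started from. By the calculation, going from B3LYP-D3(BJ)/def2-SVP to B3LYP/6-31G(d)//B3LYP-D3(BJ)/def2-SVP, in electronic energy in the gas phase, raises the barrier, counted from the separated molecules, by 10.4 kcal/mol. Likewise, going from B3LYP-D3(BJ)/def2-SVP to PBE0-D3(BJ)/def2-SVP//B3LYP-D3(BJ)/def2-SVP, in electronic energy in the gas phase, lowers the barrier, counted from the separated molecules, by 2.3 kcal/mol. For the third level, going from B3LYP-D3(BJ)/def2-SVP to M06-2X/def2-TZVP//B3LYP-D3(BJ)/def2-SVP, in electronic energy in the gas phase, raises the barrier, counted from the separated molecules, by 3.7 kcal/mol. And for the fourth, going from B3LYP-D3(BJ)/def2-SVP to ωB97X-D/def2-TZVP//B3LYP-D3(BJ)/def2-SVP, in electronic energy in the gas phase, raises the barrier, counted from the separated molecules, by 6.6 kcal/mol.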